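What the forecaster could see was the structures, the bonds that change, the level and the medium. It could see no number of the calculation. The reaction as drawn is this: `C/[N:7]=[C:9](C1OCCO1)/[CH:5]=[C:1](/C)[O:8][C:4](C)=O>>C[N:7](/[C:9](C1OCCO1)=[CH:5]\[C:1](C)=[O:8])[C:4](C)=O`

What do the structures show? On the left, N7 carries a methyl group and stands double-bonded to C9. C9 bears a dioxolane ring and is joined to C5, which is double-bonded to C1. C1 carries a methyl group and O8, and O8 is bonded to C4, the carbonyl carbon of an acetyl group. On the right, C4 sits on N7, and C1 is a ketone carbon with O8 as its oxygen. The step drawn here, read from left to right, is a 1,5-shift of an acyl group from oxygen to nitrogen.

Which bonds change? N7-C4 forms and O8-C4 breaks. C9-C5 rises to a double bond and C1-O8 rises to a double bond. N7-C9 drops to a single bond and C5-C1 drops to a single bond. The chain through C9, C5 and C1 links the nitrogen to the oxygen that holds the acetyl group.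

What should the transition state look like? The forecaster reasoned that N7 would attack C4 as the bond to O8 broke. It expected C4 to become roughly tetrahedral with both the nitrogen and the oxygen partially bonded.

How high should the barrier be? The forecaster judged the imine nitrogen to be a moderate nucleophile. It reasoned that this nucleophile and the cyclic array of the shift would set the height of the climb. It guessed a figure from those two points.

How long should the two partial bonds be? The forming bond should be shorter than a mere contact. The breaking bond should be stretched beyond its normal length and should not yet be gone. The forecaster guessed a length for each. It concluded from those two lengths that the transition state would be central.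

Now the energies. The level is ωB97M-V/def2-TZVP//B3LYP-D3(BJ)/def2-SVP in the gas phase and the energies are given in electronic energy, unless something else is named; a barrier is counted from the reactant at its lowest located minimum. The calculation sets the two sides of the step apart with a reaction energy in electronic energy between the separate, relaxed molecules of the two sides at ωB97M-V/def2-TZVP//B3LYP-D3(BJ)/def2-SVP in the gas phase that comes to -10.1 kcal/mol. For the climb itself, it gives a barrier of 8.6 kcal/mol in electronic energy above the reactant at its lowest located minimum at ωB97M-V/def2-TZVP//B3LYP-D3(BJ)/def2-SVP in the gas phase. The blind forecast of 28.0 kcal/mol for the barrier in electronic energy above the reactant at its lowest located minimum at ωB97M-V/def2-TZVP//B3LYP-D3(BJ)/def2-SVP in the gas phase was 19.4 kcal/mol too high.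

What of the forming bond? The optimised structures show an N7-C4 distance of 1.39 Å at the product end of the path and an N7-C4 distance of 1.86 Å at the transition state. The forecast of 1.85 Å for N7-C4 was 0.01 Å too short, which counts as a hit.

The bond that breaks comes next, with an O8-C4 distance of 1.37 Å at the reactant end of the path and an O8-C4 distance of 1.52 Å at the transition state. The forecast of 1.95 Å for O8-C4 was 0.43 Å too long.

What moves along the path at the saddle point? The computed structure has a single imaginary frequency of 306i cm-1. In that motion, N7-C4 makes up 85% of the stretching of the two forming and breaking bonds in the imaginary mode, and O8-C4 makes up 15% of the stretching of the two forming and breaking bonds in the imaginary mode.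

How does the electron count of the atoms at the shift stand? Charges are IAO charges and bond orders are Wiberg bond orders in the IAO basis, at B3LYP-D3(BJ)/def2-SVP. At N7 the calculation has a charge of -0.28 e on N7 at the reactant end of the path and a charge of -0.19 e on N7 at the transition state. O8 shows a charge of -0.32 e on O8 at the reactant end of the path and a charge of -0.36 e on O8 at the transition state. C4 shows a charge of 0.55 e on C4 at the reactant end of the path and a charge of 0.51 e on C4 at the transition state.

How far has each bond come? The two bonds of the shift carry a bond order of 0.45 for N7-C4 and a bond order of 0.72 for O8-C4. The two bonds drawn double on the right carry a bond order of 1.21 for C9-C5 and a bond order of 1.20 for C1-O8. The two bonds drawn double on the left carry a bond order of 1.62 for N7-C9 and a bond order of 1.53 for C5-C1. N7-C4 has covered 39% of the way to its product bond order, and O8-C4 has covered 29% of the way to its product bond order. On average the two forming and breaking bonds stand at 34% of their change in bond order, with a synchronicity of 0.86 at the transition state. The blind forecast that the transition state would be central does not hold: this is an early transition state.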